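`C[C@@H]1[C@@H]([N+](=O)[O-])[C@:7]2(C)[N:6]=[CH:9][C@H:5]1[N:8]=[N:1]2`

A: Start with the two carbons C5 and C7. C7 carries a methyl group and is bonded to the carbon with the nitro group, while C5 carries a hydrogen and is bonded to the carbon with the other methyl group. The reaction as drawn is `C[C@@H]1[C@@H]([N+](=O)[O-])[C@:7]2(C)[N:6]=[CH:9][C@H:5]1[N:8]=[N:1]2>>C[C@@H]1[C@@H]([N+](=O)[O-])[C:7](C)=[N:6][CH:9]=[CH:5]1.[N:8]#[N:1]`.

B: What joins C5 and C7 in the reactant?

A: Three bridges of two atoms each. One bridge is N1 and N8, joined by a double bond. Another is N6 and C9, also joined by a double bond. The third is the pair of carbons bearing the nitro group and the methyl group. Any two bridges close a ring of six atoms with C5 and C7.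

B: Which bridge leaves?

A: The one of N1 and N8, which comes off as dinitrogen, `[N:8]#[N:1]`. C7-N1 and N8-C5 break, and no new bond forms between atoms that were apart.

B: What is left of the cage?

A: The ring of `C[C:7]1=[N:6][CH:9]=[CH:5][C@H](C)[C@H]1[N+](=O)[O-]`, with six atoms: C7, N6, C9, C5 and the two carbons of the third bridge. C7 now has three neighbours: N6, its methyl group and the carbon with the nitro group. C5 has C9, its hydrogen and the carbon with the methyl group.

B: And the bonds inside the old bridge of N6 and C9?

A: C7-N6 rises to a double bond, C5-C9 rises to a double bond, and C9-N6 drops to a single bond. The nitro group and both methyl groups stay on their carbons.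

B: So how high is the pass for losing the bridge?

A: Each number in a solvent rests on single points at the gas-phase geometries, in electronic energy at B3LYP-D3(BJ)/def2-SVP, and is set against the gas phase; the barrier is counted from the minimum at the reactant end of the path; up to 0.5 kcal/mol counts as about the same.

A: The calculation finds a barrier of 6.4 kcal/mol in the gas phase.

B: In the conductor-like model acetonitrile raises the barrier by 2.0 kcal/mol and toluene raises it by 1.1 kcal/mol.

A: In SMD acetonitrile raises the barrier by 2.4 kcal/mol and toluene raises it by 1.0 kcal/mol.

B: For each solvent the two continuum models, the conductor-like one and SMD, give barriers within 0.5 kcal/mol of each other.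

A: Charges are IAO charges.

B: The labelled atoms are the bridgehead carbons C5 and C7, the nitrogens N1 and N8 of the leaving bridge, and N6 and C9 of the other bridge; at them C7-N1 and N8-C5 break, C7-N6 and C5-C9 rise to a double bond, N1-N8 becomes the triple bond of dinitrogen, and C9-N6 drops to a single bond.

A: The labelled atoms bear about as much charge, whatever its sign, at the transition state as at the reactant end of the path.

B: Of every 100 steps computed alike whose labelled atoms bear about as much charge, signs aside, at the transition state, acetonitrile in the conductor-like model lowers the barrier in 51, leaves it about the same in 33 and raises it in 16: this step is one of the 16 with the higher barrier; in SMD acetonitrile raises this step's barrier.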